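`CS(=O)(=O)[N:4]=[N+:8]=[N-:9].C1C[CH:6]=[CH:1]O1`

Let us put the ring of five reacting atoms at the saddle point on the board, N4, N8, N9, C6 and C1, and write the whole reaction beside it: `CS(=O)(=O)[N:4]=[N+:8]=[N-:9].C1C[CH:6]=[CH:1]O1>>CS(=O)(=O)[N:4]1[N:8]=[N:9][C@@H:6]2CCO[C@H:1]12`. On the left stands the azide `CS(=O)(=O)[N:4]=[N+:8]=[N-:9]`, a chain of three nitrogens, N4, N8 and N9, with the sulfonyl group on N4. Its partner is `[CH:6]1=[CH:1]OCC1`, a five-membered ring with a double bond between C1 and C6; C1 carries the ring oxygen. The step drawn here, read from left to right, is a 1,3-dipolar cycloaddition of an azide to an alkene. Now we read across the arrow. Two new bonds appear, N4-C1 and N9-C6. C1-C6 drops to a single bond, and so does N4-N8. The product `CS(=O)(=O)[N:4]1[N:8]=[N:9][C@@H:6]2CCO[C@@H:1]21` has two rings, and they share C1 and C6.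

So we have the structures, and we can put our questions. How high does the saddle point stand above the two separated molecules? What does the whole step release? And how far do these numbers differ from one level of theory to another?

The saddle point and the minima on both sides are optimised at B3LYP-D3(BJ)/def2-SVP, and that is the geometry's own level. Every other level we take up is a single point on those structures. For the energies, energies are given in electronic energy at B3LYP-D3(BJ)/def2-SVP in the gas phase and a barrier is counted from the separated molecules, unless something else is named. We begin at home, where the calculation finds a barrier that comes to 7.0 kcal/mol above the separated molecules, in electronic energy at B3LYP-D3(BJ)/def2-SVP in the gas phase. For the step as a whole, we write down a reaction energy of -33.9 kcal/mol between the separate, relaxed molecules of the two sides, in electronic energy at B3LYP-D3(BJ)/def2-SVP in the gas phase.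

Now we change the level and leave the structures alone. We take M06-2X/6-31G(d) next, and the single point on our saddle point gives a barrier that comes to 11.6 kcal/mol above the separated molecules, in electronic energy at M06-2X/6-31G(d)//B3LYP-D3(BJ)/def2-SVP in the gas phase. The two ends of the step now stand at a reaction energy of -40.6 kcal/mol between the separate, relaxed molecules of the two sides, in electronic energy at M06-2X/6-31G(d)//B3LYP-D3(BJ)/def2-SVP in the gas phase. Let us mark the shift on the board: from B3LYP-D3(BJ)/def2-SVP to M06-2X/6-31G(d)//B3LYP-D3(BJ)/def2-SVP the barrier, counted from the separated molecules, rises by 4.6 kcal/mol; both barriers are in electronic energy in the gas phase.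

We keep the name of the functional and turn to the second basis set, M06-2X/6-311+G(d,p). What do the same structures give there? The calculation has a barrier that comes to 13.0 kcal/mol above the separated molecules, in electronic energy at M06-2X/6-311+G(d,p)//B3LYP-D3(BJ)/def2-SVP in the gas phase. Across the step we note a reaction energy of -37.4 kcal/mol between the separate, relaxed molecules of the two sides, in electronic energy at M06-2X/6-311+G(d,p)//B3LYP-D3(BJ)/def2-SVP in the gas phase. One line remains for the board: from B3LYP-D3(BJ)/def2-SVP to M06-2X/6-311+G(d,p)//B3LYP-D3(BJ)/def2-SVP the barrier, counted from the separated molecules, rises by 6.0 kcal/mol; both barriers are in electronic energy in the gas phase.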